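The groups at the reacting atoms can be read directly from the reaction as drawn: `[CH2:1]=[N+:8]=[N-:5].N#Cc1cccc([C:7]#[CH:3])c1>>N#Cc1cccc([C:7]2=[CH:3][N:5]=[N:8][CH2:1]2)c1`. As drawn, from left to right, this step is a 1,3-dipolar cycloaddition of a diazo compound to an alkyne. The diazo molecule is diazomethane, a chain of three heavy atoms. Its carbon, C1, bears two hydrogens and no other group, and it is doubly bonded to the central nitrogen N8, which carries the formal positive charge. N8 is doubly bonded in turn to the terminal nitrogen N5, which carries the formal negative charge and bears no substituent. The second molecule is a terminal alkyne on a benzene ring. Of its two triply bonded carbons, C3 bears one hydrogen and C7 is bonded directly to the ring. The ring also carries a cyano group, and one ring carbon lies between the carbon that bears this group and the carbon that bears C7. The cyano group is bonded to neither C3 nor C7, and it stands unchanged on both sides of the arrow. Two bonds form. C1-C7 joins the methylene end of the diazo molecule to the alkyne carbon that bears the benzene ring, and N5-C3 joins the terminal nitrogen to the alkyne carbon that bears the hydrogen. C1-N8 drops to a single bond, and C7-C3 drops to a double bond. N8-N5 is drawn as a double bond on both sides of the arrow, and the drawn product carries no formal charges. The new ring has five members, three carbons and two nitrogens; it bears the cyano-substituted benzene ring at C7, two hydrogens at C1 and one hydrogen at C3. B3LYP-D3(BJ)/def2-SVP, gas phase, for energies, geometries and harmonic frequencies alike; in this class two molecules meet at the saddle point, and both barriers count from the separated molecules. Added here is the change in zero-point energy, the energy that a molecule's vibrations keep even at absolute zero. The barrier goes from 14.0 kcal/mol in electronic energy to 15.3 kcal/mol with zero-point energy: by +1.3 kcal/mol. Over 227 counted reactions of the class: a median of +0.8 kcal/mol, +0.5 kcal/mol to +1.2 kcal/mol for four in five. For a further reaction of the class: its electronic barrier plus 0.8 kcal/mol, margin 0.4 kcal/mol: enough in at least four of five counted reactions. For this reaction the sum is 14.8 kcal/mol, the computed barrier 15.3 kcal/mol: a gap of 0.5 kcal/mol, outside the margin.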